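`CC[N-:2]/[N+:6](C)=[N:9]/C.CS[C:5]#[CH:4]`

What does it change in this ring closure if the group on C5 is a methylthio group in the place of a methyl group?

Let us begin with the drawing, and take the methylthio member: `CC[N-:2]/[N+:6](C)=[N:9]/C.CS[C:5]#[CH:4]>>CC[N:2]1[N:6](C)[N:9](C)[CH:4]=[C:5]1SC`. On the left stands `CC[N-:2]/[N+:6](C)=[N:9]/C`, a chain of three nitrogens, N2, N6 and N9. N2 carries the formal negative charge and an ethyl group, N6 carries the formal positive charge and a methyl group, and N9 carries a methyl group. The partner is `[CH:4]#[C:5]SC`: C4 is the alkyne carbon with the hydrogen, and C5 is the alkyne carbon with the sulfur group. In the methyl member the nitrogen chain is the same, and the partner is `[CH:4]#[C:5]C`, with a methyl group on C5. Two bonds form, N9-C4 and N2-C5, so a five-membered ring closes through N2, N6, N9, C4 and C5. The product of the methylthio member is `CC[N:2]1[C:5](SC)=[CH:4][N:9](C)[N:6]1C`. The varied group sits on C5, an atom that gains a bond.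

What would one expect from these structures alone? The forecaster reasoned that the negatively charged N2 would make the dipole a nucleophilic one. It reasoned that the barrier would depend on how low the empty orbital of the alkyne lay. It expected the methyl group to raise that orbital slightly. It expected the methylthio group to lower that orbital and to polarise the triple bond toward an electrophilic C5. The forecaster argued that this polarisation would suit N2 bonding to C5. The forecaster concluded that the methylthio member would have the lower barrier, by a moderate gap.

Barriers are counted from the separated molecules; unless something else is named they are given in electronic energy, in the gas phase, at ωB97M-V/def2-TZVP//B3LYP-D3(BJ)/def2-SVP. The blind forecast that the methylthio member would have the lower barrier holds: the barrier in electronic energy above the separated molecules at ωB97M-V/def2-TZVP//B3LYP-D3(BJ)/def2-SVP in the gas phase for the methyl member, 28.3 kcal/mol, is higher than that for the methylthio member, 23.3 kcal/mol. As for the size of the difference, the blind forecast of 2.5 kcal/mol for the gap by which the methylthio member would lie below the other, both barriers taken in electronic energy above the separated molecules at ωB97M-V/def2-TZVP//B3LYP-D3(BJ)/def2-SVP in the gas phase, came out 2.5 kcal/mol too small. Stated from one member to the other, the barrier in electronic energy above the separated molecules at ωB97M-V/def2-TZVP//B3LYP-D3(BJ)/def2-SVP in the gas phase of the methylthio member lies 5.0 kcal/mol below that of the methyl member. Beside these stands a second pair of barriers, where the barrier in electronic energy above the separated molecules at B3LYP-D3(BJ)/def2-SVP in the gas phase for the methyl member, 23.6 kcal/mol, is higher than that for the methylthio member, 18.3 kcal/mol.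

Now go to the saddle point of each member and take the bonds one at a time. The group was changed on C5, and the bond to ask about next is the one that C5 receives. Here N2-C5 at the transition state of the methylthio member, 2.36 Å, is longer than that bond at the transition state of the methyl member, 2.25 Å. Then comes the other new bond, at C4: N9-C4 at the transition state of the methyl member, 2.09 Å, is longer than that bond at the transition state of the methylthio member, 2.04 Å. Read inside one member at a time, N9-C4 at the transition state of the methyl member, 2.09 Å, is shorter than N2-C5, 2.25 Å, and N9-C4 at the transition state of the methylthio member, 2.04 Å, is shorter than N2-C5, 2.36 Å.

Distances are one measure and bond orders are another, and bond orders are Wiberg bond orders in the IAO basis, at B3LYP-D3(BJ)/def2-SVP. How far have the two new bonds come by that measure? The mean share of their change in bond order that the two forming bonds have made at the transition state of the methyl member, 30%, and that at the transition state of the methylthio member, 29%, are about the same. How evenly do they change? The synchronicity at the transition state of the methylthio member, 0.77, is smaller than that at the transition state of the methyl member, 0.90. Where on the path do the two saddle points stand? The transition state is early in both members. And where does the step end? The reaction energy in electronic energy between the separate, relaxed molecules of the two sides at ωB97M-V/def2-TZVP//B3LYP-D3(BJ)/def2-SVP in the gas phase for the methylthio member, -56.4 kcal/mol, is lower than that for the methyl member, -53.4 kcal/mol.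

Does the N2-C5 distance at the transition state go along with the barrier here?

In this pair the lower barrier in electronic energy above the separated molecules at ωB97M-V/def2-TZVP//B3LYP-D3(BJ)/def2-SVP in the gas phase goes with the longer N2-C5 distance at the transition state.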